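The reaction as drawn is `[CH2:7]=[CH:6][CH:8]=[CH2:5].O=C1OCC[C:4]1=[CH2:9]>>O=C1OCC[C@:4]12[CH2:5][CH:8]=[CH:6][CH2:7][CH2:9]2`. On the dienophile, `O=C1OCC[C:4]1=[CH2:9]`, the double bond joins C4 and C9. C9 is a bare methylene end with two hydrogens. C4 carries two ring atoms: the carbonyl carbon of the lactone and a ring methylene. That ring has five atoms as drawn. The diene, `[CH2:7]=[CH:6][CH:8]=[CH2:5]`, bears hydrogen on all four of its carbons: C5 and C7 are its methylene ends, C6 and C8 its inner carbons.

Which bonds change? Two bonds form, C7-C9 and C5-C4, and the reacting atoms form a ring of six atoms at the transition state. In the same step C6-C8 rises to a double bond, while C7-C6, C8-C5 and C9-C4 each drop to a single bond. C4 then belongs to two rings.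

What separates the two paths, if the bonds are the same? Their name. On the exo path the carbonyl group next to C4 points away from the inner carbons C6 and C8, and the product is drawn as `O=C1OCC[C@]12CC=CCC2`. On the endo path that group points towards them, and the product is drawn as `O=C1OCC[C@@]12CC=CCC2`. These two drawings are mirror images, and each path gives both enantiomers.

Which of the two should have the lower barrier? The forecaster reasoned that the carbonyl group on the endo path would interact with C6 and C8 and stabilise that saddle point. The forecaster judged that the ring methylene on the exo path would be roughly the size of the carbonyl group. The forecaster expected that the endo path would have the lower barrier.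

Unless the sentence names something else, read every energy as electronic energy at ωB97M-V/def2-TZVP on geometries from B3LYP-D3(BJ)/def2-SVP in the gas phase and every barrier as measured from the separated molecules. Barrier against barrier: the blind forecast that the endo path would have the lower barrier does not hold: the barrier in electronic energy above the separated molecules at ωB97M-V/def2-TZVP//B3LYP-D3(BJ)/def2-SVP in the gas phase on the endo path, 18.2 kcal/mol, and that on the exo path, 17.4 kcal/mol, are about the same.

How far have the two forming bonds come at each saddle point? Bond orders are Wiberg bond orders in the IAO basis, at B3LYP-D3(BJ)/def2-SVP. Start with the exo path: C5-C4 at the exo transition state, 2.49 Å, is longer than C7-C9, 2.10 Å, and C7-C9 is further along than C5-C4 at the exo transition state. The endo path comes next: C7-C9 at the endo transition state, 2.10 Å, is shorter than C5-C4, 2.50 Å, and at the endo transition state, C7-C9 is further along than C5-C4.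

Do the two saddle points part anywhere in these terms? The two paths are about the same in the C7-C9 distance, the C5-C4 distance, the mean share of their change in bond order that the two forming bonds have made and the synchronicity, all at the transition state. And where on the path do they stand? The transition state is early in both paths.

What do the two barriers say when set side by side? The barrier in electronic energy above the separated molecules at ωB97M-V/def2-TZVP//B3LYP-D3(BJ)/def2-SVP in the gas phase of the exo path and that of the endo path lie 0.8 kcal/mol apart, which counts as about the same. On that gap, the exo path and the endo path lie too close to name a winner.

Where do the products stand relative to the starting molecules? The reaction energy in electronic energy between the separate, relaxed molecules of the two sides at ωB97M-V/def2-TZVP//B3LYP-D3(BJ)/def2-SVP in the gas phase on the endo path, -47.8 kcal/mol, and that on the exo path, -48.0 kcal/mol, are about the same. Since enantiomers are equal in energy, the small gap can only come from the conformers computed.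

A second pair of barriers comes from the level of the geometries themselves: the barrier in electronic energy above the separated molecules at B3LYP-D3(BJ)/def2-SVP in the gas phase on the endo path, 11.4 kcal/mol, and that on the exo path, 10.8 kcal/mol, are about the same.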